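`CC[C@]1(C(=O)OC)C[C@H:9]2[CH:4]=[CH:5][C@@H:8]1[C:2](=O)[O:1]2`

An ethyl group and a methyl ester group share one ring carbon, and that carbon is bonded directly to C8, one of the two bridgehead atoms of the reactant in `CC[C@]1(C(=O)OC)C[C@H:9]2[CH:4]=[CH:5][C@@H:8]1[C:2](=O)[O:1]2>>O=[C:2]=[O:1].CC[C@]1(C(=O)OC)C[CH:9]=[CH:4][CH:5]=[CH:8]1`. The step drawn here, read from left to right, is a retro-Diels-Alder loss of carbon dioxide from the bicyclic adduct of a 2-pyrone and an alkene. The other bridgehead, C9, has a ring methylene group as its neighbour, and this methylene group links C9 to the carbon with the ethyl and ester groups. Each bridgehead carries one hydrogen. Three bridges join C8 and C9: the alkene bridge of C4 and C5, the lactone bridge of C2 and O1, and the saturated two-carbon bridge that holds the ethyl and ester groups. C2 is a carbonyl carbon bonded to C8, and O1 is the ring oxygen of the lactone, bonded to C9. Two bonds break: C8-C2 and C9-O1. One product is carbon dioxide, `O=[C:2]=[O:1]`, in which O1-C2 rises to a double bond. The other product is the six-membered carbocycle `CC[C@@]1(C(=O)OC)[CH:8]=[CH:5][CH:4]=[CH:9]C1`, a conjugated cyclohexadiene. In that ring C8-C5 rises to a double bond, C4-C9 rises to a double bond, and C5-C4 drops to a single bond. In the diene, C8 is the alkene carbon next to the carbon with the ethyl and ester groups, and C9 is the alkene carbon next to the methylene group. Every structure stays as optimised in the gas phase; a solvent model changes the energy alone; the zero of every barrier is the reactant at its lowest located minimum; barriers are told in electronic energy, at B3LYP-D3(BJ)/def2-SVP. This step has a barrier of 31.2 kcal/mol in the gas phase and one of 30.1 kcal/mol in a conductor-like polarizable continuum model of toluene: a change of -1.1 kcal/mol. Looking at all 400 counted steps of this class, the median shift of the barrier is -0.9 kcal/mol; eight of ten lie between -1.2 kcal/mol and -0.3 kcal/mol; this step is one of the counted; it lies within that span. Should a further step of the class come up, the class's rule gives that step's barrier in the conductor-like model of toluene as the one in the gas phase less 0.9 kcal/mol, plus or minus 0.6 kcal/mol, the farthest that the span runs from its median; that margin is on the change of medium alone; the margin of this class is larger than half of its median shift (0.6 kcal/mol against 0.9 kcal/mol): in eight of ten counted steps the barrier shifts the same way, by -1.2 kcal/mol at one end and -0.3 kcal/mol at the other. On the present step 31.2 kcal/mol less 0.9 kcal/mol comes out at 30.3 kcal/mol; the barrier computed in the conductor-like model of toluene is 30.1 kcal/mol, and that leaves 0.2 kcal/mol, inside the margin; the barrier in the gas phase, left as it is, lies 1.1 kcal/mol from the value computed in the conductor-like model of toluene.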